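`O=[C:8]=[CH:6]Br.C1COC([CH:5]=[O:4])O1>>O=[C:8]1[C@H:6](Br)[C@H:5](C2OCCO2)[O:4]1`

`O=[C:8]=[CH:6]Cl.C1COC([CH:5]=[O:4])O1>>O=[C:8]1[C@H:6](Cl)[C@H:5](C2OCCO2)[O:4]1`

Each of the two reactions drawn here, read from left to right, is a [2+2] cycloaddition of a ketene with a carbonyl compound to a beta-lactone.

The bromo member and the chloro member share one carbonyl partner, an aldehyde with C5 as its carbonyl carbon and O4 as its carbonyl oxygen. C5 also carries a dioxolane, attached through the ring carbon that stands between the two ring oxygens. That ring has five members, and none of its bonds changes in the drawing. The other partner in each reaction is a halogenated ketene, in which the central carbon C8 is doubly bonded to its oxygen and to the terminal carbon C6. In both members, C6-C5 forms and C8-O4 forms, while C6-C8 drops to a single bond and C5-O4 drops to a single bond. The one group that is changed is the halogen on C6: a bromine atom in the bromo member, a chlorine atom in the chloro member. It sits directly on a reacting atom, at one end of the new C6-C5 bond. Each product is a beta-lactone, a four-membered ring of three carbons and one oxygen. Its ring runs C8, C6, C5, O4 and back to C8. C8 keeps its exocyclic carbonyl oxygen, C6 holds the halogen and one hydrogen, and C5 holds the dioxolane and one hydrogen.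

No lower barrier is named where the two lie within 1.0 kcal/mol; no structure is optimised anew for the other kind of energy: geometries and harmonic frequencies are those of B3LYP-D3(BJ)/def2-SVP; the barriers are told at B3LYP-D3(BJ)/def2-SVP, in the gas phase, all of them; the zero of both barriers is the separated molecules; a free energy here means 298.15 K and an ideal gas at 1 atm for every molecule; at the saddle point the two molecules move as one: of two molecules' translation and rotation only one molecule's is left, and the free energy counts that loss where the electronic energy does not. In electronic energy the barrier is 11.6 kcal/mol for the bromo member and 10.0 kcal/mol for the chloro member: the chloro member has the lower one, by 1.6 kcal/mol. The barriers in free energy are 26.1 kcal/mol for the bromo member and 24.5 kcal/mol for the chloro member; the chloro member's is the lower by 1.6 kcal/mol. Between electronic energy and free energy the two barriers move by +14.5 kcal/mol (the bromo member) and +14.5 kcal/mol (the chloro member); the gap, the chloro member's barrier less the bromo member's, stays at -1.6 kcal/mol: no move, to the tenth. Taking the counted pairs of the class together, 461 pairs of 357 reactions, the same change of the kind of energy moves a barrier by 14.1 kcal/mol in the median and a pair's gap by 0.3 kcal/mol, sizes without sign; eight of ten gaps move by 0.8 kcal/mol or less; counted over the 338 pairs whose gap is called in electronic energy: the same order in free energy in 325, the other order in none, too close to call in 13; this pair is one of those counted. If a further pair of this class is in question, what the gap is in electronic energy serves as the estimate in free energy, and 0.8 kcal/mol is what eight of ten keep within; against a gap's 0.3 kcal/mol, a barrier's own median move is 14.1 kcal/mol: twice as much or more; what is counted is how the change of the kind of energy carries through a pair, not the error of the harmonic treatment. With 0.0 kcal/mol, the move of this pair's gap lies within the 0.8 kcal/mol that eight of ten keep; the pair's order holds: the chloro member has the lower barrier in electronic energy and in free energy.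

How often such an estimate holds was counted on some computed cases of the class; for further cases it may hold less often.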